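`C[N+:9](=[CH2:6])[CH-:3]/[CH:8]=[C:7](/C(=O)C(F)(F)F)[CH3:1]`

We start with the left-hand structure and read off the groups. N9 carries a methyl group, the methylene end C6 and the carbon C3; N9 bears the formal plus charge and C3 the formal minus charge. C3 is joined to C8, and C8 is double-bonded to C7. C7 holds two groups: a carbonyl group that bears a trifluoromethyl group, and a methyl group whose carbon is C1, with H1 as one of its three hydrogens. Here is the step as drawn: `C[N+:9](=[CH2:6])[CH-:3]/[CH:8]=[C:7](/C(=O)C(F)(F)F)[CH3:1]>>C[N:9]([CH3:6])/[CH:3]=[CH:8]\[C:7](C(=O)C(F)(F)F)=[CH2:1]`. As drawn, from left to right, this step is a [1,6] shift of hydrogen from a methyl group, cis to the dipole on the far carbon of the vinyl group, to the methylene end of a vinyl azomethine ylide, giving an N-methyl-1-aminodiene.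

Now we compare the two sides, atom by atom. H1 sits on C1 on the left and on C6 on the right, so H1-C1 breaks and H1-C6 forms. Walking along the chain from C1 through C7, C8, C3 and N9 to C6, we can read the rest of the change off the drawing. C1-C7 rises to a double bond. C7-C8 drops to a single bond. C8-C3 rises to a double bond. N9-C6 drops to a single bond. On the right N9 carries two methyl groups, one of them built from C6, and neither N9 nor C3 bears a formal charge. The carbonyl group stays on C7 throughout.

The drawing leaves the energies open, and the bond orders with them, so we fix two conventions. Unless the sentence names something else, read every energy as electronic energy at B3LYP-D3(BJ)/def2-SVP in the gas phase and every barrier as measured from the minimum at the reactant end of the path. Bond orders are Wiberg bond orders in the IAO basis and charges are IAO charges.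

We keep our eye on H1 and its two carbons, C1 and C6. Once 3% of the stretch of the path in which the bonds change lies behind, the electronic energy at B3LYP-D3(BJ)/def2-SVP in the gas phase has come to 1.4 kcal/mol above the minimum at the reactant end of the path; H1-C6 measures 1.93 Å (bond order 0.09), H1-C1 measures 1.13 Å (0.85).

Where does the transition state lie? The transition state comes at 44% of the stretch of the path in which the bonds change. How high does that transition state stand? The calculation gives a 5.6 kcal/mol barrier at B3LYP-D3(BJ)/def2-SVP in the gas phase, in electronic energy, above the minimum at the reactant end of the path. Beside it stands a 7.4 kcal/mol barrier at ωB97M-V/def2-TZVP//B3LYP-D3(BJ)/def2-SVP in the gas phase, in electronic energy, above the minimum at the reactant end of the path. Is this transition state early, central or late? At the transition state the two forming and breaking bonds stand, on average, at 42% of their change in bond order; under 40% counts as early and over 60% as late, so it is central; the per cent of the stretch measures something else, the place on the way. The path has a single stage.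

Back to H1, now with C6 and C1 in view: once 95% of the stretch of the path in which the bonds change lies behind, the electronic energy at B3LYP-D3(BJ)/def2-SVP in the gas phase has come to 7.9 kcal/mol below the minimum at the reactant end of the path; H1-C6 measures 1.11 Å (bond order 0.88), H1-C1 measures 1.94 Å (0.06). At 95% of that stretch the path is not yet at its end: the energy there lies 4.4 kcal/mol above the minimum at the product end of the path. The calculation finds a -12.3 kcal/mol reaction energy at B3LYP-D3(BJ)/def2-SVP in the gas phase, in electronic energy, between the minima at the two ends of the path.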